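Notes for later, groups on the reacting atoms straight off the drawing: `C/[N:3]=[N+:1](\C)[N-:2]C(=O)C(F)(F)F.C[Se][CH:7]=[CH2:9]>>C[Se][C@H:7]1[N:3](C)[N:1](C)[N:2](C(=O)C(F)(F)F)[CH2:9]1`. Along the nitrogen chain, N3 carries a methyl group, N1 carries a second methyl group and the formal positive charge, and N2 carries the formal negative charge and a trifluoroacetyl group, attached through its carbonyl carbon. On the other molecule, C7 carries one hydrogen and a methylseleno group, bound through selenium, and C9 is the methylene end. The step drawn here, read from left to right, is a 1,3-dipolar cycloaddition of an azimine to an alkene.

The left side holds two separate molecules. The azimine `C/[N:3]=[N+:1](\C)[N-:2]C(=O)C(F)(F)F` is an open chain of three nitrogens with N1 in the middle and N3 and N2 at its ends; N3 is joined to N1 by a double bond, and N2 to N1 by a single bond. The alkene `[CH2:9]=[CH:7][Se]C` has one carbon-carbon double bond, between C7 and C9. The right side holds one molecule, `C[Se][C@@H:7]1[CH2:9][N:2](C(=O)C(F)(F)F)[N:1](C)[N:3]1C`, a saturated five-membered ring of three nitrogens and two carbons. Two bonds are new on this side: N3-C7 forms, and N2-C9 forms. No bond is gone outright; N3-N1 drops to a single bond, and C7-C9 drops to a single bond. Both formal charges are gone from the drawing of the product, where each nitrogen is neutral with three single bonds. C7 now has N3, C9, selenium and hydrogen around it and is drawn with a defined configuration. C9 has become a ring methylene bonded to N2.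

Reaction energies are differences between the separate, relaxed molecules of the two sides; electronic energies in the gas phase are used throughout; both levels are run on one set of geometries, from B3LYP-D3(BJ)/def2-SVP. The reaction energy of this step is -40.5 kcal/mol at M06-2X/def2-TZVP, -43.1 kcal/mol at ωB97M-V/def2-TZVP; that is a shift of -2.6 kcal/mol. Among the 232 steps counted for this class, the median shift is -2.1 kcal/mol and eight of ten fall between -2.6 kcal/mol and -1.2 kcal/mol; among those counted, this step lies at the lower end of that span. Given a further step of the class, the reaction energy at ωB97M-V/def2-TZVP is estimated as the one at M06-2X/def2-TZVP less 2.1 kcal/mol, usually to within 0.9 kcal/mol (how far that span reaches from its median); what the margin covers is the shift's spread among the counted steps, not the error of either level. This step by the rule: -40.5 kcal/mol less 2.1 kcal/mol comes to -42.6 kcal/mol; the calculation at ωB97M-V/def2-TZVP has -43.1 kcal/mol; the two values lie 0.5 kcal/mol apart, inside the margin.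

How often such an estimate holds was counted on some computed cases of the class; for further cases it may hold less often.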